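Look at what hangs on the reacting atoms in `CC(=O)[C:8]#[N+:2][O-:6].Fc1ccc([C:7]#[CH:1])cc1>>CC(=O)[c:8]1[n:2][o:6][c:7](-c2ccc(F)cc2)[cH:1]1`: an acetyl group on C8 of the nitrile oxide, a para-fluorophenyl ring on C7 of the alkyne, and one hydrogen on C1, the terminal alkyne carbon. The step drawn here, read from left to right, is a 1,3-dipolar cycloaddition of a nitrile oxide to an alkyne. In the left-hand molecule the chain runs from the carbonyl carbon of the acetyl group to C8, then to N2, then to O6. N2 carries the formal positive charge, O6 carries the formal negative charge, and C8-N2 is drawn as a triple bond. In the other molecule C1-C7 is the triple bond, and the fluorine stands para to the carbon that bears C7 on the benzene ring. Two bonds form. C8-C1 joins the carbon of the nitrile oxide to the hydrogen-bearing end of the alkyne, and O6-C7 joins the oxygen to the aryl-bearing end. The product is an isoxazole, a ring of five atoms, in which C1 stands between C8 and C7 and N2 is bonded to O6. Both former triple bonds, C8-N2 and C1-C7, are now bonds of that ring. The product as drawn carries no formal charge on N2 or O6. No structure was relaxed in a solvent model: each such model acts on the gas-phase geometries as they are; the level is B3LYP-D3(BJ)/def2-SVP throughout, and the kind of energy is electronic; every barrier is taken from the separated molecules. This step's barrier is 4.3 kcal/mol in the gas phase and 6.2 kcal/mol in a conductor-like polarizable continuum model of acetonitrile, and the shift is +1.9 kcal/mol. Across the 285 steps counted in this class, the median shift of the barrier is +2.0 kcal/mol; eight of ten lie between +1.1 kcal/mol and +2.9 kcal/mol; this step is one of the counted; it lies within that span. If a further step of this class is in question, the barrier in the conductor-like model of acetonitrile is estimated as the one in the gas phase plus 2.0 kcal/mol; the margin on that is 0.9 kcal/mol (so far does the span reach from its median); no error of a continuum model is in that margin, only the spread of the shift. For the step at hand, 4.3 kcal/mol plus 2.0 kcal/mol gives 6.3 kcal/mol; computed in the conductor-like model of acetonitrile, the barrier is 6.2 kcal/mol, so that 0.1 kcal/mol lies between the two, inside the margin; the barrier in the gas phase, left as it is, lies 1.9 kcal/mol from the value computed in the conductor-like model of acetonitrile.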